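The question is how high the barrier is for the step `[cH:8]1[cH:6][c:1](Oc2ccc(NC(=O)Nc3ccc(F)c(Cl)c3)cc2)cc(-c2[nH]c(cn2)C(F)(F)F)n1.[CH3:5]>>c1nc([nH]c1C(F)(F)F)C1=C[C:1]([C@H:6]([CH:8]=N1)[CH3:5])Oc1ccc(NC(=O)Nc2ccc(c(Cl)c2)F)cc1` and how long C6-C5 is at its transition state.

The forecaster thought of this as a methyl radical attacking a ring carbon of an electron-poor ring. The change drawn is an attack of a small carbon radical on a ring carbon of a six-membered aromatic ring. In the reactant C6 bears one hydrogen and stands between C1, which carries the aryloxy oxygen, and C8, which is bonded to the ring nitrogen. In the product C6 carries C5 as well as that hydrogen, and the ring is drawn with C6 tetrahedral.

The forecaster reasoned that the unpaired electron would spread over C1, the imidazole-bearing carbon and C8. It expected the oxygen lone pair at C1 and the attached imidazole ring to lower the barrier compared with plain benzene or pyridine. A methyl radical was thought to be close to neutral in polarity, so the electron-withdrawing ring should help a little. The forecaster judged attack beta to the nitrogen to be less favoured than attack at the alpha or gamma positions. The forecaster reasoned that the ether oxygen could turn its aryl ring away from the methyl radical. The forecaster reasoned that the free energy barrier would be an electronic barrier plus an entropy penalty for bringing two separate species together. It thought the strong new bond would outweigh the lost aromatic character. The forecaster concluded that the transition state should be early and that the forming C6-C5 bond should remain long.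

Both energies and geometries come from OrbMol v2, which is a neural network potential. As for the energies, the measure is gas-phase free energy (1 atm, 298 K, low modes treated after Grimme), from the separated molecules.

The calculation finds a barrier of 17.6 kcal/mol. The blind forecast of 16.5 kcal/mol for the barrier lies 1.1 kcal/mol under the calculated value. Across the whole step there is a -8.7 kcal/mol reaction energy, between the separated, relaxed molecules of the two sides. The path was traced from one initial conformer.

Now the geometry around C6. The two ring bonds there measure C1-C6 at 1.39 Å at the path's reactant end and C6-C8 at 1.38 Å at the reactant end of the path. Next stand C1-C6 at 1.41 Å at the saddle and C6-C8 at 1.40 Å at the saddle point. Then come C1-C6 at 1.49 Å at the product end of the path, C6-C8 at 1.50 Å at the end of the path and C6-C5 at 1.54 Å at the product end of the path. The remaining length is C6-C5 at 2.23 Å in the transition structure. The forecast of 2.30 Å for C6-C5 is 0.07 Å longer than the calculated value. The potential approximates ωB97M-V/def2-TZVPD. A fit to DFT on like steps raised the energy of the separated reactants by four tenths of a kcal/mol.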